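Take the drawing as it stands: `CC(C)[C:12]1=[CH:10][CH2:5][CH2:4][CH:11]=[C:3]1C.Cl[C:7]#[CH:13]>>CC(C)[c:12]1[c:3](C)[cH:11][cH:4][cH:5][cH:10]1.Cl[CH:7]=[CH2:13]`. The six-membered ring carries an isopropyl group on C12 and a methyl group on C3, and these two ring carbons are joined to each other. The carbons that give up hydrogen, C4 and C5, are bonded to each other and carry no group besides hydrogen; C11 and C10 stand between them and the substituted carbons. On the other molecule, C7 bears the chlorine and C13 bears a hydrogen. H4 leaves C4 for C13, and H5 leaves C5 for C7. So two bonds break, H4-C4 and C5-H5, and two form, H4-C13 and H5-C7. The ring on the right is a benzene ring, and C13-C7, triple on the left, is double on the right.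

The step drawn here, read from left to right, is a transfer of two hydrogens from a cyclohexadiene to an alkyne, drawn as one step.

What has to be known before anyone talks of a barrier? Which energy, from which zero, at which level, on which geometries. How high does the saddle point stand once these are named? How much of that number belongs to the choices themselves? And where does the path end?

Unless something else is named, an energy here is an electronic energy at ωB97M-V/def2-TZVP on geometries from B3LYP-D3(BJ)/def2-SVP in the gas phase and a barrier is counted from the separated molecules. The calculation gives the saddle point a barrier of 33.3 kcal/mol at ωB97M-V/def2-TZVP//B3LYP-D3(BJ)/def2-SVP in the gas phase, in electronic energy, above the separated molecules.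

Two partners can also meet before they react. Is the count from there a different number? The same saddle point then carries a barrier of 36.5 kcal/mol at ωB97M-V/def2-TZVP//B3LYP-D3(BJ)/def2-SVP in the gas phase, in electronic energy, above the complex of the two partners. How far apart do the two zeros lie at the level of the geometries? Counted from the complex of the two partners the barrier in electronic energy at B3LYP-D3(BJ)/def2-SVP in the gas phase is 4.8 kcal/mol higher than counted from the separated molecules. Keep basis-set superposition in mind: with a double-zeta basis, partners that sit close use each other's basis functions, so the complex and the saddle point both come out a few kcal/mol too low relative to the separated molecules.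

A sceptic next holds the geometries fixed and changes only the method. What becomes of the number? The barrier in electronic energy above the separated molecules in the gas phase, always with the saddle point and the minima on both sides as optimised at B3LYP-D3(BJ)/def2-SVP, comes to 22.3 kcal/mol at B3LYP-D3(BJ)/def2-SVP, 23.4 kcal/mol at B3LYP-D3(BJ)/6-31G(d), 31.2 kcal/mol at M06-2X/6-31G(d), 30.2 kcal/mol at ωB97X-D/6-311+G(d,p) and 33.3 kcal/mol at ωB97M-V/def2-TZVP. Each alternative can also be read as a shift against the level that produced the structures. For the first alternative, in electronic energy in the gas phase, the change from B3LYP-D3(BJ)/def2-SVP to B3LYP-D3(BJ)/6-31G(d)//B3LYP-D3(BJ)/def2-SVP raises the barrier, counted from the separated molecules, by 1.1 kcal/mol. For the second, in electronic energy in the gas phase, the change from B3LYP-D3(BJ)/def2-SVP to M06-2X/6-31G(d)//B3LYP-D3(BJ)/def2-SVP raises the barrier, counted from the separated molecules, by 8.9 kcal/mol. For the third, in electronic energy in the gas phase, the change from B3LYP-D3(BJ)/def2-SVP to ωB97X-D/6-311+G(d,p)//B3LYP-D3(BJ)/def2-SVP raises the barrier, counted from the separated molecules, by 7.9 kcal/mol.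

One question remains: where does the step lead? The step ends with a -58.1 kcal/mol reaction energy at ωB97M-V/def2-TZVP//B3LYP-D3(BJ)/def2-SVP in the gas phase, in electronic energy, between the minima at the two ends of the path. The path shows a -62.4 kcal/mol reaction energy at B3LYP-D3(BJ)/def2-SVP in the gas phase, in electronic energy, between the minima at the two ends of the path.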